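The forecaster had the drawn structures in front of it, along with the list of bonds that change, the level, the medium and what was being asked. It had no number from the calculation. The reaction as drawn is `C=C(NN)/[CH:4]=[N:3]\C.[OH2:8]>>C=C(NN)[CH2:4][N:3](C)[OH:8]`. Partner A is `[OH2:8]`, which bears O8 and H8, and partner B is `C=C(/[CH:4]=[N:3]\C)NN`, which bears N3 and C4.

Read it the way you would read any scheme. C4 is joined to a vinyl carbon, and that vinyl carbon carries a hydrazino group and a methylene end. N3 carries a methyl group. The carbon-nitrogen double bond is the site of the change. H8 leaves O8 and ends up on C4, while O8 ends up on N3, keeping its other hydrogen. So C4-H8 forms, N3-O8 forms, O8-H8 breaks, and C4-N3 drops to a single bond. Two bonds form and one breaks. C4, N3, O8 and H8 make up a ring of four atoms at the transition state.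

The forecaster reasoned that this sense of addition would be electronically awkward. It thought the hydroxyl oxygen would be heading for the more basic end of the double bond. The forecaster mistakenly argued that donation from the hydrazino nitrogen should push some electron density onto C4, when that donation in fact goes to the methylene end. From that premise it reasoned that taking up H8 would be somewhat easier. The forecaster expected one water molecule to have to give up a proton and make a bond between two heteroatoms in that ring of four atoms. It assumed that nitrogen-oxygen bonds would be weak, so it expected a poor driving force. The forecaster concluded that the barrier would carry all of these costs.

For the transition state, the forecaster expected O8-H8 to be stretched on its way to breaking. It reasoned that N3-O8 would still be long, since the heavy-atom bond should lag the proton transfer in a four-center addition. The forecaster pictured the breaking bond and the heavy-atom bond both partly done, and it concluded that the transition state would be central.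

Now to the calculation. The path has a single stage, and the saddle point on it has a single imaginary frequency of 2224i cm-1. Which atoms carry that motion? Of the stretching of the three forming and breaking bonds in the imaginary mode, O8-H8 makes up 60%, and of the stretching of the three forming and breaking bonds in the imaginary mode, C4-H8 makes up 40%. The third of the set comes next: of the stretching of the three forming and breaking bonds in the imaginary mode, N3-O8 makes up 0%.

The geometry is the next thing to look at, beginning with the water. The path opens with an O8-H8 distance of 0.97 Å at the reactant end of the path, and the saddle point has an O8-H8 distance of 1.36 Å at the transition state. The forecast of 1.30 Å for O8-H8 came out 0.06 Å too short, which counts as a hit.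

The bond between nitrogen and oxygen is best read from the other end of the path. The product has an N3-O8 distance of 1.43 Å at the product end of the path, and the saddle point has an N3-O8 distance of 1.95 Å at the transition state. As for this new bond to nitrogen, the forecast of 1.80 Å for N3-O8 came out 0.15 Å too short, which counts as a hit.

The carbon corner of the ring has a C4-H8 distance of 1.31 Å, set beside a C4-H8 distance of 1.10 Å at the product end of the path.

Distances alone leave open how far each bond has come, so bond orders are the next thing to read. Here, by bond order is meant the Wiberg bond order in the IAO basis, by charge the IAO charge, at B3LYP-D3(BJ)/def2-SVP. The ring at the saddle point shows C4-H8 with a bond order of 0.50 at the transition state, N3-O8 with a bond order of 0.56 and O8-H8 with a bond order of 0.36. The old double bond stands at C4-N3 with a bond order of 1.24. Expressed as progress, C4-H8 has made 53% of its change in bond order, N3-O8 has made 56% of its change in bond order, and O8-H8 has made 60% of its change in bond order. The three forming and breaking bonds have made 56% of their change in bond order on average. On the look of the transition state, the blind forecast that the transition state would be central holds: this is a central transition state.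

That leaves the cost of getting there. Energies enter at this point, and unless something else is named, an energy here is an electronic energy at ωB97M-V/def2-TZVP on geometries from B3LYP-D3(BJ)/def2-SVP in the gas phase, and a barrier is counted from the separated molecules. Bending the two molecules into their saddle-point shapes is the place to begin. Partner A takes an electronic distortion energy of partner A of 42.4 kcal/mol at B3LYP-D3(BJ)/def2-SVP in the gas phase. Partner B takes an electronic distortion energy of partner B of 19.4 kcal/mol at B3LYP-D3(BJ)/def2-SVP in the gas phase. Bringing the two bent molecules into contact gives an electronic interaction energy of 10.4 kcal/mol between the two distorted partners at the transition state at B3LYP-D3(BJ)/def2-SVP in the gas phase.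

Two figures then describe the climb. One is a 72.3 kcal/mol barrier in electronic energy above the separated molecules at B3LYP-D3(BJ)/def2-SVP in the gas phase. The other, for the same saddle point, is an 80.1 kcal/mol barrier in electronic energy above the separated molecules at ωB97M-V/def2-TZVP//B3LYP-D3(BJ)/def2-SVP in the gas phase. The blind forecast of 52.0 kcal/mol for the barrier in electronic energy above the separated molecules at ωB97M-V/def2-TZVP//B3LYP-D3(BJ)/def2-SVP in the gas phase came out 28.1 kcal/mol too low.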